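Let us write the step on the board: `C1CN(C(COCc2ccccc2)=O)CCN1c1ncc[c:8]([Cl:6])c1.C[S-:1]>>C1N(C(COCc2ccccc2)=O)CCN(c2ncc[c:8](c2)[S:1]C)C1.[Cl-:6]`. The forecaster's first thought was that the ring nitrogen should stabilise the negative charge developing on attack at C8, because that attack would place charge on this nitrogen and on the two carbons flanking C8. In kind, the step is an attack of an anionic nucleophile at a halogen-bearing aromatic carbon. Two bonds change here: C8-S1 forms and C8-Cl6 breaks.

We follow the forecaster's argument a little further. The forecaster judged that donation from the piperazinyl nitrogen meta to C8 should deactivate the ring only mildly. A barrier somewhat above that of an unsubstituted chloropyridine would be the result. The forecaster pictured the anion held in the reactants by weak contacts to ring hydrogens and to polarised hydrogens near the amide and ether groups. Part of that binding should be given up at the transition state, and that loss should raise the barrier. For the geometry, the forecaster expected C8-Cl6 to be stretched well beyond its normal length while remaining substantially bonded. The forming bond C8-S1 should be somewhat longer than the same bond in a finished aryl sulfide.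

Now we put the forecast aside and turn to the calculation. Coordinates and energies were produced by the neural network potential OrbMol v2. For the energies, barriers start from the two partners' complex, as gas-phase electronic energy. Over the whole step we find a reaction energy that comes to -21.1 kcal/mol between the minima at either end, the products staying together as one complex. And what is the barrier? The computation yields a barrier of 22.5 kcal/mol. The blind guess of 17.0 kcal/mol for the barrier came out 5.5 kcal/mol too low. The start is one located arrangement of the partners, in one conformer, which need not be the lowest.

Next we look inside the transition state, and we need one convention for that. Charges and Wiberg bond orders come from GFN2-xTB. Between the two partners, the substrate has taken up electron density at the saddle point, and the methanethiolate has given up electron density at the transition state.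

Let us take the sulfur first. The product shows a C8-S1 distance of 1.76 Å at the path's product end, and the optimised saddle point has C8-S1 at 2.42 Å in the transition structure. The guess of 2.20 Å for C8-S1 proved 0.22 Å too short. Beside that length we can write a C8-S1 bond order of 0.35.

Now the chlorine, the other atom on our board. The reactants carry a C8-Cl6 distance of 1.74 Å at the path's reactant end. The saddle point carries a C8-Cl6 bond order of 0.90 at the saddle and a C8-Cl6 distance of 1.78 Å at the transition state. The guess of 2.08 Å for C8-Cl6 ended up 0.30 Å too long. The potential was built to copy ωB97M-V in def2-TZVPD. The energy of the saddle point was lowered by three tenths of a kcal/mol, a shift fitted to DFT on steps of this kind.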